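`C1O[C@H]2[C@H:3]3[O:1][C@@H]1[C@@H:5]23`

Of the bonds to be made and broken, C5-H3 forms, C3-H3 breaks and C3-C5 breaks in this reaction: `C1O[C@H]2[C@H:3]3[O:1][C@@H]1[C@@H:5]23>>C1O[C@H]2[C-:3]=[O+:1][C@@H]1[CH2:5]2`. The bonds that change in this step: a carbon-hydrogen bond forms, a carbon-carbon bond breaks, a carbon-hydrogen bond breaks and a carbon-oxygen single bond becomes a double bond; the members of its class, steps that start from one molecule, drawn from two public data sets and recomputed here, share this pattern. Membership goes by the changing bonds and by which of them share an atom, not by what else the molecule bears; the largest member has 10 non-hydrogen atoms.

The reactant is a saturated cage of five carbons and two oxygens. C3, C5 and a third carbon bonded to both make a three-membered ring. C3 bears H3 and O1; C5 bears one hydrogen. O1 is bonded to a fourth carbon, which is also bonded to C5, and C3, O1, that carbon and C5 make a four-membered ring. The fourth carbon carries a methylene group, and the second oxygen joins that methylene to the third carbon, which gives a five-membered ring containing C5. C3-O1 rises to a double bond in the same step. With C3-C5 gone, the three- and four-membered rings are open, and C3, O1, C5 and the third and fourth carbons form a new five-membered ring. This ring shares C5 and the two carbons on either side of it with the ring that holds the second oxygen. C5 is now a methylene carbon, bearing the former H3 and the hydrogen it already had. C3 bears no hydrogen, has O1 and the third carbon as its neighbours and carries a formal negative charge; O1 carries a formal positive charge. At the saddle point three of the four named atoms form a ring, and the other labelled atom lies outside it.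

B3LYP-D3(BJ)/def2-SVP, gas phase, for energies, geometries and harmonic frequencies alike; in this class one molecule passes through the saddle point, and both barriers count from the minimum at the reactant end of the path. To the electronic barrier is added the change in zero-point energy, the energy that a molecule's vibrations keep even at absolute zero. This step's barrier is 60.0 kcal/mol in electronic energy and 56.8 kcal/mol with zero-point energy: a correction of -3.2 kcal/mol. 199 steps counted for the class: a median correction of -4.3 kcal/mol, four in five between -5.3 kcal/mol and -3.2 kcal/mol; this step's correction lies at the upper end of that range. The rule to carry over: electronic barrier less 4.3 kcal/mol gives the barrier with zero-point energy, within 1.1 kcal/mol for at least four in five counted steps. Applied here the rule yields 55.7 kcal/mol, the calculation 56.8 kcal/mol; that leaves 1.1 kcal/mol, which is inside the margin.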